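`CC(=O)O[C:3]([CH:2]=[CH2:6])=[CH2:1].O=C[C:8](Br)=[CH2:9]`

Two new bonds form, C6-C8 and C1-C9, each between a carbon of one molecule and a carbon of the other. No bond breaks in the reaction as drawn. Among the carbons that react, C6-C2 drops to a single bond, C3-C1 drops to a single bond, C8-C9 drops to a single bond, and C2-C3 rises to a double bond. The whole change is written `CC(=O)O[C:3]([CH:2]=[CH2:6])=[CH2:1].O=C[C:8](Br)=[CH2:9]>>CC(=O)O[C:3]1=[CH:2][CH2:6][C@@:8](Br)(C=O)[CH2:9][CH2:1]1`.

The diene is `C=CC(=C)OC(C)=O`, with labels `CC(=O)O[C:3]([CH:2]=[CH2:6])=[CH2:1]`. Its four-carbon chain runs C1, C3, C2, C6, with methylene ends at C1 and C6. The inner carbon C3 carries an acetoxy group through its oxygen, and the other inner carbon, C2, carries one hydrogen. The dienophile is `C=C(Br)C=O`, with labels `O=C[C:8](Br)=[CH2:9]`. There C9 is a methylene end, and C8 carries both a bromine atom and a formyl group.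

The product is `CC(=O)OC1=CC[C@@](Br)(C=O)CC1`, with labels `CC(=O)O[C:3]1=[CH:2][CH2:6][C@@:8](Br)(C=O)[CH2:9][CH2:1]1`. It is a six-membered carbocycle, and its ring reads C3, C2, C6, C8, C9, C1. The acetoxy group remains on C3, which is now an alkene carbon of the ring, and C2 is the other alkene carbon, still with its one hydrogen. The bromine atom and the formyl group both remain on C8, a ring carbon that now bears four different groups and is drawn with one configuration. C6, C9 and C1 are ring methylene groups. Two ring atoms lie between C3 and C8 along either path round the ring. The ester carbonyl of the acetoxy group, the aldehyde carbonyl of the formyl group and the carbon-bromine bond appear unchanged in the product.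

The transition state treated here has its reacting atoms in a ring of six atoms, and it is exo, with the formyl group's carbonyl s-cis to the C8-C9 double bond.

This reaction's class has a card, which rests on 38 reactions of our own computing; each is, as drawn, a Diels-Alder reaction, and has a path that joins its two ends; all of them are computed here along the path that puts the dienophile's carbonyl, cyano or nitro group exo (away from the diene's inner carbons) and places the carbon that bears it 1,4 to the diene's substituted carbon on the new ring, and pair a 2-substituted open-chain diene with a 1,1-disubstituted alkene. Energies are electronic energies at ωB97M-V/def2-TZVP//B3LYP-D3(BJ)/def2-SVP in the gas phase; a barrier counts from the separated molecules. On the card the middle eight tenths of the barriers run from 14.9 kcal/mol to 18.5 kcal/mol, around a median of 16.8 kcal/mol. The card's test on itself: each member is left out in turn and given the median of the others; the mean absolute error is 1.4 kcal/mol, and 82% of the estimates lie within two kcal/mol. For this reaction the estimate, the median of the other members, is 17.0 kcal/mol. The barrier from the calculation itself is 14.9 kcal/mol. That lies at the lower edge of the span of the card's middle eight tenths. At 2.1 kcal/mol too high, the estimate's miss is larger than the card's mean error of 1.4 kcal/mol. At the saddle point, C6-C8: between 2.51 Å and 2.79 Å in eight of ten of the card's reactions, 2.61 Å by the card's estimate, 2.79 Å in the calculation; C1-C9: between 1.99 Å and 2.09 Å in eight of ten of the card's reactions, 2.04 Å by the card's estimate, 1.97 Å in the calculation. As judged by how far its bonds have changed, the saddle point is early.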